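Question: for the ring expansion `[H]/N=[C:8]1\C[C:2]1(C)[CH:4]=[C:3]=N>>[H]/N=[C:3]1/[CH:4]=[C:2](C)C/[C:8]1=N\[H]`, where does the transition state lie on the path, how high is the barrier, and what do C8-C2 and C8-C3 look like on the way?

Begin with the drawn structures. The reactant `[H]/N=[C:8]1\C[C:2]1(C)[CH:4]=[C:3]=N` holds a ring of three carbon atoms. One of them, C8, carries an exocyclic imine group. Its neighbour C2 carries a methyl group and a side chain that begins at C4. C4 bears one hydrogen and is joined by a double bond to C3, and C3 is joined by a second double bond to a terminal nitrogen. The third ring atom is a methylene group. In the product `[H]/N=[C:3]1/[CH:4]=[C:2](C)C/[C:8]1=N\[H]` the ring has five members, and two imine carbons, C3 and C8, stand next to each other in it. The ring bond C8-C2 breaks. A new bond C8-C3 forms. C2-C4 rises to a double bond, and C3-C4 drops to a single bond. C8 thus moves from one end of the C2, C4, C3 chain to the other, and the reacting atoms at the transition state form a ring of four.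

From the structures alone, a forecaster expected the small ring to open and the new bond to close afterwards. The forecaster reasoned that a radical or charge developing at C8 would spread onto the imine nitrogen. It reasoned that one developing at C2 would spread over C4 onto C3, so that C3 should be the place where C8 attaches. The forecaster thought that this support at both ends should make the opening cheaper than that of a plain three-membered carbon ring. It expected a transition state about midway, and it expected a flat region to come behind it, so that the path would run in two stages.

Now the calculation, with two conventions stated beforehand: bond orders are Wiberg bond orders in the IAO basis, and barriers are counted from the minimum at the reactant end of the path; unless something else is named they are given in electronic energy, in the gas phase, at B3LYP-D3(BJ)/def2-SVP.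

On the climb, look at how C8 stands between its old partner and its new one: 27% into the stretch of the path in which the bonds change, the electronic energy at B3LYP-D3(BJ)/def2-SVP in the gas phase stands at 39.5 kcal/mol above the minimum at the reactant end of the path; C8-C3 is 2.11 Å long (bond order 0.22), C8-C2 is 1.70 Å long (0.73).

Where is the top? The transition state comes at 39% of the stretch of the path in which the bonds change. The calculation finds there a barrier in electronic energy above the minimum at the reactant end of the path at B3LYP-D3(BJ)/def2-SVP in the gas phase that comes to 43.4 kcal/mol. A single-point energy on the same geometry yields a barrier in electronic energy above the minimum at the reactant end of the path at ωB97M-V/def2-TZVP//B3LYP-D3(BJ)/def2-SVP in the gas phase that comes to 46.5 kcal/mol. As to the height, the blind forecast of 32.0 kcal/mol for the barrier in electronic energy above the minimum at the reactant end of the path at B3LYP-D3(BJ)/def2-SVP in the gas phase lies 11.4 kcal/mol under the calculated value. On the location of the saddle point, the blind forecast that the transition state would be central holds: judged by how far the bond changes have come, the transition state is central.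

Beyond the top, look at the same two distances from C8 once more: 51% into the stretch of the path in which the bonds change, the electronic energy at B3LYP-D3(BJ)/def2-SVP in the gas phase stands at 38.8 kcal/mol above the minimum at the reactant end of the path; C8-C3 is 1.91 Å long (bond order 0.58), C8-C2 is 1.84 Å long (0.38).

What remains is how the two bonds at C8 relate to each other. C8-C2 reaches half of its change at 45% of the stretch of the path in which the bonds change, and C8-C3 reaches half of its change at 45% of that stretch. The blind forecast that C8-C2 would change before C8-C3 along the path stays open: the calculation does not settle it. Concerning the profile as a whole, the forecast that the path would run in two stages does not hold: the path runs in one stage.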